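Take two members of one reaction: the methyl member, `C/[CH:1]=[CH:7]/[CH:4]=[CH2:8].c1cncc(C[CH:2]=[O:5])c1>>C[C@H:1]1[CH:7]=[CH:4][CH2:8][C@@H:2](Cc2cccnc2)[O:5]1`, and the nitro member, `O=[N+]([O-])/[CH:1]=[CH:7]/[CH:4]=[CH2:8].c1cncc(C[CH:2]=[O:5])c1>>O=[N+]([O-])[C@@H:1]1[CH:7]=[CH:4][CH2:8][C@H:2](Cc2cccnc2)[O:5]1`. What do they have in common, and what separates them?

They share the bonds that form. A diene meets the aldehyde group of a side chain on a pyridine ring. Its end carbon C8 forms the new bond C8-C2, and its other end carbon C1 forms the new bond C1-O5. The reacting atoms make a ring of six atoms at the transition state, and the product holds a six-membered ring with one oxygen in it. Along the way, C2-O5 drops to a single bond, C8-C4 and C7-C1 each drop to a single bond, and C4-C7 rises to a double bond.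

What differs, and where does it sit? The difference lies in one group, and that group stands directly on C1, a reacting atom. The aldehyde `O=CCc1cccnc1` is the same in all five members, and C8 is a methylene end in all five. Beside the two dienes already drawn stand the hydrogen member's `[CH2:8]=[CH:4][CH:7]=[CH2:1]`, the trifluoromethyl member's `[CH2:8]=[CH:4]/[CH:7]=[CH:1]/C(F)(F)F` and the bromo member's `[CH2:8]=[CH:4]/[CH:7]=[CH:1]/Br`. The atom attached to C1 sorts them as drawn: carbon in the methyl and trifluoromethyl members, nitrogen in the nitro member, bromine in the bromo member, hydrogen in the hydrogen member. The nitro group alone carries formal charges. In the hydrogen member C1 is a methylene end as well, whereas in the other four members C1 becomes a stereocentre in the product.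

How high is the climb for each member? Here the level is ωB97M-V/def2-TZVP//B3LYP-D3(BJ)/def2-SVP in the gas phase, energies are told in electronic energy and a barrier is measured from the separated molecules, save where something else is named. The calculation places the five side by side, in rising order of the barrier in electronic energy above the separated molecules at ωB97M-V/def2-TZVP//B3LYP-D3(BJ)/def2-SVP in the gas phase: the methyl member, 19.8 kcal/mol; the bromo member, 22.0 kcal/mol; the hydrogen member, 24.1 kcal/mol, and the trifluoromethyl member, 24.4 kcal/mol, about the same; the nitro member, 26.3 kcal/mol. The spread across the series comes to a range of 6.5 kcal/mol between the lowest and the highest value of the barrier in electronic energy above the separated molecules at ωB97M-V/def2-TZVP//B3LYP-D3(BJ)/def2-SVP in the gas phase in the series.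

What energy belongs to the whole reaction in each case? For the parent diene, the calculation finds a reaction energy for the hydrogen member of -29.0 kcal/mol in electronic energy between the separate, relaxed molecules of the two sides at ωB97M-V/def2-TZVP//B3LYP-D3(BJ)/def2-SVP in the gas phase. Next comes a reaction energy for the nitro member of -29.9 kcal/mol in electronic energy between the separate, relaxed molecules of the two sides at ωB97M-V/def2-TZVP//B3LYP-D3(BJ)/def2-SVP in the gas phase. Beside it stands a reaction energy for the methyl member of -30.4 kcal/mol in electronic energy between the separate, relaxed molecules of the two sides at ωB97M-V/def2-TZVP//B3LYP-D3(BJ)/def2-SVP in the gas phase. Then there is a reaction energy for the trifluoromethyl member of -29.6 kcal/mol in electronic energy between the separate, relaxed molecules of the two sides at ωB97M-V/def2-TZVP//B3LYP-D3(BJ)/def2-SVP in the gas phase. The remaining value is a reaction energy for the bromo member of -31.7 kcal/mol in electronic energy between the separate, relaxed molecules of the two sides at ωB97M-V/def2-TZVP//B3LYP-D3(BJ)/def2-SVP in the gas phase. Does the reaction energy go along with the barrier?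

Among the five members, in four of the five pairs that differ in both, the lower barrier in electronic energy above the separated molecules at ωB97M-V/def2-TZVP//B3LYP-D3(BJ)/def2-SVP in the gas phase goes with the lower reaction energy between the separate, relaxed molecules of the two sides, in the other one with the higher; in four further pairs the barrier differs though the reaction energy does not.

Now the charges. Bond orders are Wiberg bond orders in the IAO basis and charges are IAO charges, at B3LYP-D3(BJ)/def2-SVP. The atom to look at is C1, the carrier of the group that varies. In rising order of the charge on C1 at the transition state: the hydrogen member, -0.13 e; the bromo member, -0.08 e; the trifluoromethyl member, -0.05 e; the methyl member, 0.03 e, and the nitro member, 0.04 e, about the same. Does the charge on C1 go along with the barrier?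

Among the five members, in four of the eight pairs that differ in both, the lower barrier in electronic energy above the separated molecules at ωB97M-V/def2-TZVP//B3LYP-D3(BJ)/def2-SVP in the gas phase goes with the more negative charge on C1 at the transition state, in the other four with the more positive: the two do not go one way together; in one further pair the barrier differs though that charge does not.

How evenly do the two new bonds form in each member? The optimised structures have a synchronicity of 0.88 at the transition state of the hydrogen member, a synchronicity of 0.84 at the transition state of the nitro member and a synchronicity of 0.74 at the transition state of the methyl member. To these come a synchronicity of 0.81 at the transition state of the trifluoromethyl member and a synchronicity of 0.64 at the transition state of the bromo member.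

Which of the two new bonds has come further in the methyl and the bromo member? C8-C2 is further along than C1-O5 at the transition state of the methyl member, and at the transition state of the bromo member, C1-O5 is less advanced than C8-C2.

How far have the new bonds come in those two members? The two forming bonds have made 41% of their change in bond order on average at the transition state of the methyl member, and the two forming bonds have made 39% of their change in bond order on average at the transition state of the bromo member.

Where on the path do the transition states stand? The transition state of the bromo member is early, and the transition state of the methyl member is central. In the same way, the transition state of the nitro member is central.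

What remains is the distances between the reacting atoms. At the carbon end, the computed structures have a C8-C2 distance of 1.97 Å at the transition state of the methyl member and a C8-C2 distance of 2.01 Å at the transition state of the nitro member. The new bond to oxygen can be followed through all five members, in rising order of the length of C1-O5 at the transition state: the nitro member, 1.99 Å; the hydrogen member, 2.03 Å, and the trifluoromethyl member, 2.05 Å, about the same; the methyl member, 2.13 Å, and the bromo member, 2.16 Å, about the same. Does the C1-O5 distance go along with the barrier?

Among the five members, in every pair that differs in both, the lower barrier in electronic energy above the separated molecules at ωB97M-V/def2-TZVP//B3LYP-D3(BJ)/def2-SVP in the gas phase goes with the longer C1-O5 distance at the transition state; in one further pair the barrier differs though that distance does not.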